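One bond is made and one is broken in `CC(C)[C:6]1=[CH:9][C@H:2]([SiH3:3])[CH:4]=[CH:7]1>>CC(C)[C:6]1=[CH:7][C@@H:4]([SiH3:3])[CH:2]=[CH:9]1`: Si3-C4 forms and Si3-C2 breaks. C2 and C4 are bonded to each other in the five-membered ring as drawn, so the silyl group moves over to the neighbouring ring carbon. In the reactant, C2 is the saturated ring carbon: it carries one hydrogen and the silyl group, and its ring neighbours are C9 and C4. The ring double bonds lie between C4 and C7 and between C6 and C9, and C6 carries the isopropyl group.

Moving the silicon alone does not give a proper structure, so the double bonds have to shift as well. C4 takes on silicon and gives up its double bond: C4-C7 drops to a single bond. C2 gives up silicon and needs a new partner: C2-C9 rises to a double bond. C9 has then used its double bond on C2, so C6-C9 drops to a single bond and C7-C6 rises to a double bond. In the product, C4 is the saturated ring carbon, with its hydrogen and the silyl group, and the isopropyl group is still on C6.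

Now compare the plain structures, `CC(C)C1=C[C@H]([SiH3])C=C1` and `CC(C)C1=C[C@@H]([SiH3])C=C1`. They differ only in the mark at the stereocentre, so the product is the mirror image of the reactant. A chemist who draws this ring with a defined stereocentre is looking at a step that turns the molecule into its own enantiomer. How high is the saddle point on this walk?

Energies are electronic, at B3LYP-D3(BJ)/def2-SVP; the barrier is counted from the minimum at the reactant end of the path; each number in a solvent rests on single points at the gas-phase geometries and is set against the gas phase; 0.5 kcal/mol or less counts as about the same.

In the calculation, the walk of Si3 from C2 to C4 carries a barrier of 14.7 kcal/mol in the gas phase.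

With the conductor-like model, acetonitrile lowers the barrier by 0.2 kcal/mol; toluene lowers it by 0.1 kcal/mol: both count as about the same as in the gas phase.

With SMD, acetonitrile lowers the barrier by 0.3 kcal/mol; toluene lowers it by 0.1 kcal/mol: both count as about the same as in the gas phase.

The conductor-like model and SMD lie within 0.5 kcal/mol of each other in the barrier, for each solvent.

Charges are IAO charges.

The labelled atoms are the silicon Si3 and the ring carbons C2, C4, C6, C7 and C9: Si3-C4 forms, Si3-C2 breaks, C2-C9 rises to a double bond, C7-C6 rises to a double bond, C4-C7 drops to a single bond and C6-C9 drops to a single bond.

Signs aside, the labelled atoms bear about as much charge at the transition state as at the reactant end of the path.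

Take 100 steps computed alike whose labelled atoms bear about as much charge, signs aside, at the transition state: acetonitrile in the conductor-like model lowers the barrier in 51 of them, leaves it about the same in 33 and raises it in 16; this step is among the 33 with about the same barrier; in SMD acetonitrile leaves this step's barrier about the same.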